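`c1ccc(O[C:9]([CH2:2][O:3][CH:6]=[CH2:4])=[CH2:5])cc1>>c1ccc(O[C:9](=[CH2:2])[CH2:5][CH2:4][CH:6]=[O:3])cc1`

`OC[C:9]([CH2:2][O:3][CH:6]=[CH2:4])=[CH2:5]>>OC[C:9](=[CH2:2])[CH2:5][CH2:4][CH:6]=[O:3]`

One class holds both reactions shown: taken from left to right as drawn, either one is a Claisen-type [3,3]-sigmatropic rearrangement of an allyl vinyl or allyl aryl ether, sulfide or amine.

Common to the phenoxy member and the hydroxymethyl member is the reacting chain of six atoms. On the left-hand side of each reaction stands an ether: O3 is bonded to C2 and to C6, a double bond joins C6 to C4, C2 is bonded to C9, and a double bond joins C9 to the terminal methylene carbon C5. On the right-hand side stands an aldehyde with an open chain: O3 is the carbonyl oxygen on C6, C4 and C5 are methylene carbons in the chain, and C2 is the terminal methylene carbon on C9. The right-hand side has a new bond, C4-C5, and O3-C2 is gone. C6-O3 rises to a double bond, and C2-C9 rises to a double bond. C4-C6 drops to a single bond, and C9-C5 drops to a single bond. The one group that is changed is the substituent on C9: a phenoxy group, bound through its oxygen, in the phenoxy member, and a hydroxymethyl group, bound through its carbon, in the hydroxymethyl member. On both sides of both reactions this group stands directly on C9, an atom whose bonds change. C9 is bonded to C2 and to C5, and it is an end of neither C4-C5 nor O3-C2.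

What is compared throughout is the electronic reaction energy in the gas phase; reaction energies are ranked with their signs, the more negative being the lower, and not ranked at 1.0 kcal/mol or less apart; for both members the reaction energy is taken between the reactant and the product, each at its lowest located minimum, right-hand side less left-hand side; the four numbers rest on the structures optimised at B3LYP-D3(BJ)/def2-SVP.

At B3LYP/def2-SVP the reaction energy of the phenoxy member is -17.1 kcal/mol and that of the hydroxymethyl member -18.5 kcal/mol: the hydroxymethyl member is lower in reaction energy by 1.4 kcal/mol.

The phenoxy member's reaction energy at B3LYP-D3(BJ)/def2-SVP amounts to -19.3 kcal/mol, the hydroxymethyl member's to -20.1 kcal/mol; the two differ by 0.8 kcal/mol: too close to call.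

Run the hydroxymethyl member's reaction forwards and the phenoxy member's backwards, on paper: the energy of that exchange is the hydroxymethyl member's reaction energy less the phenoxy member's.

From B3LYP/def2-SVP to B3LYP-D3(BJ)/def2-SVP, -2.2 kcal/mol is the shift of the phenoxy member's reaction energy and -1.6 kcal/mol that of the hydroxymethyl member's: the difference goes from -1.4 kcal/mol to -0.8 kcal/mol, a change of 0.6 kcal/mol.

For 1,479 pairs from 1,517 reactions of the class, by size, reaction energies shift by 1.5 kcal/mol in the median and differences change by 0.7 kcal/mol; eight in ten differences change by no more than 1.5 kcal/mol; 1,088 pairs can be ranked at B3LYP/def2-SVP, and at B3LYP-D3(BJ)/def2-SVP the ranking is unchanged in 931, reversed in 5 and lost, as too close, in 152; this pair was itself counted.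

Looking ahead to the next pair of this class, the difference at B3LYP/def2-SVP serves as the estimate at B3LYP-D3(BJ)/def2-SVP, to within 1.5 kcal/mol eight times out of ten; in 931 of the 1,088 ranked pairs the lower member stays the same; for a single reaction energy the median shift is 1.5 kcal/mol, two times the difference's 0.7 kcal/mol or more; the counts compare one setting with the other and give no verdict on either level.

For this pair the rule is off by 0.6 kcal/mol, a miss within the 1.5 kcal/mol that covers eight pairs in ten; at B3LYP/def2-SVP the lower reaction energy belongs to the hydroxymethyl member; at B3LYP-D3(BJ)/def2-SVP the call is too close.

How often such an estimate holds was counted on some computed cases of the class; for further cases it may hold less often.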